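Student: When somebody quotes "the barrier" of this rearrangement, which number do they mean?

Let us start from the molecule, `C/[CH:1]=[CH:2]/[CH2:5][O:6]/[CH:4]=[CH:7]/C(=O)C(F)(F)F`. C1 carries a methyl group and is doubly bonded to C2. C2 is joined to the methylene carbon C5, and C5 hangs on the ether oxygen O6. On the other side of O6 stands C4, doubly bonded to C7, and C7 bears the trifluoroacetyl group. To reach `C[C@@H:1]([CH:2]=[CH2:5])[C@@H:7](C(=O)C(F)(F)F)[CH:4]=[O:6]`, C7-C1 forms and O6-C5 breaks. C4-O6 rises to a double bond, C5-C2 rises to a double bond, C7-C4 drops to a single bond and C2-C1 drops to a single bond. At the transition state the reacting atoms form a ring of six atoms, a chair.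

A forecaster who saw only the structures reasoned that the ketone on C7 would steady negative charge building there. It reasoned that this push and pull should bring the barrier below that of an unsubstituted ether. The methyl group on C1 was expected to add a small cost. For the reaction energy, the forecaster argued that trading a carbon-carbon double bond for a carbon-oxygen double bond should pay well. It thought that the terminal alkene would take away some of the gain, and it expected a clearly downhill step.

Now a convention is needed: the level is ωB97M-V/def2-TZVP//B3LYP-D3(BJ)/def2-SVP in the gas phase and the energies are given in electronic energy, unless something else is named; a barrier is counted from the reactant at its lowest located minimum. For the climb to the saddle point the calculation finds a 33.8 kcal/mol barrier in electronic energy above the reactant at its lowest located minimum at ωB97M-V/def2-TZVP//B3LYP-D3(BJ)/def2-SVP in the gas phase. The blind forecast of 24.0 kcal/mol for the barrier in electronic energy above the reactant at its lowest located minimum at ωB97M-V/def2-TZVP//B3LYP-D3(BJ)/def2-SVP in the gas phase came out 9.8 kcal/mol too low. The two sides of the step are separated by a reaction energy in electronic energy between the separate, relaxed molecules of the two sides at ωB97M-V/def2-TZVP//B3LYP-D3(BJ)/def2-SVP in the gas phase that comes to -6.4 kcal/mol. On that energy, the blind forecast of -18.0 kcal/mol for the reaction energy in electronic energy between the separate, relaxed molecules of the two sides at ωB97M-V/def2-TZVP//B3LYP-D3(BJ)/def2-SVP in the gas phase came out 11.6 kcal/mol too low.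

That was the bare electronic energy. Zero-point energy is the vibrational energy that a molecule keeps even in its lowest vibrational state. Once it is included, going from electronic energy to electronic energy with zero-point energy at B3LYP-D3(BJ)/def2-SVP in the gas phase lowers the barrier, counted from the reactant at its lowest located minimum, by 1.6 kcal/mol. The next kind is enthalpy: going from electronic energy to enthalpy at B3LYP-D3(BJ)/def2-SVP in the gas phase lowers the barrier, counted from the reactant at its lowest located minimum, by 2.0 kcal/mol. With the harmonic free energy, going from electronic energy to free energy (harmonic, 1 atm) at B3LYP-D3(BJ)/def2-SVP in the gas phase raises the barrier, counted from the reactant at its lowest located minimum, by 1.4 kcal/mol. When the low modes are treated after Grimme, going from electronic energy to free energy (low modes after Grimme, 1 atm) at B3LYP-D3(BJ)/def2-SVP in the gas phase moves the barrier, counted from the reactant at its lowest located minimum, by 0.1 kcal/mol, which counts as about the same.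

The same geometries can also be handed to other levels, and then the barrier in electronic energy above the reactant at its lowest located minimum in the gas phase, always with the saddle point and the minima on both sides as optimised at B3LYP-D3(BJ)/def2-SVP, comes to 27.0 kcal/mol at B3LYP-D3(BJ)/def2-SVP, 25.5 kcal/mol at B3LYP-D3(BJ)/6-31G(d), 31.0 kcal/mol at PBE0-D3(BJ)/def2-SVP, 34.4 kcal/mol at ωB97X-D/def2-SVP and 33.8 kcal/mol at ωB97M-V/def2-TZVP. Against the geometry's own level, going from B3LYP-D3(BJ)/def2-SVP to ωB97X-D/def2-SVP//B3LYP-D3(BJ)/def2-SVP, in electronic energy in the gas phase, raises the barrier, counted from the reactant at its lowest located minimum, by 7.5 kcal/mol. Likewise, going from B3LYP-D3(BJ)/def2-SVP to PBE0-D3(BJ)/def2-SVP//B3LYP-D3(BJ)/def2-SVP, in electronic energy in the gas phase, raises the barrier, counted from the reactant at its lowest located minimum, by 4.0 kcal/mol.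

Finally, changing the standard state, the same saddle point has a 35.1 kcal/mol barrier in free energy (harmonic, 1 M) above the reactant at its lowest located minimum at ωB97M-V/def2-TZVP//B3LYP-D3(BJ)/def2-SVP in the gas phase.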